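The bonds to be made in `C[c:10]1[n:7][cH:8][cH:4][n:2][n:9]1.C[C:6](C)=[CH2:11]>>C[C@:10]12[N:7]=[CH:8][C@H:4]([N:2]=[N:9]1)[C:6](C)(C)[CH2:11]2` are C10-C11 and C4-C6, and no bond breaks. Every other change is a change of bond order among atoms that already stand joined. One reactant, `C[c:10]1[n:7][cH:8][cH:4][n:2][n:9]1`, is a six-membered triazine ring whose atoms run C10, N7, C8, C4, N2, N9 and back to C10. C10 carries the methyl group, C8 and C4 each carry a hydrogen, and the three nitrogens carry nothing beyond the ring. The other reactant, `[CH2:11]=[C:6](C)C`, is an alkene: C6 bears two methyl groups and C11 is a methylene end. Which ring atoms take up the two alkene carbons? C10 and C4 stand opposite each other in the ring, with N7 and C8 on one path between them and N9 and N2 on the other. Attack at these two positions links the ring to both ends of the alkene, and the regiochemistry as drawn puts the methylene end C11 on the methyl-bearing C10 and the dimethyl-substituted C6 on C4. Each of these two ring atoms then has four single bonds: C10 to its methyl group, N7, N9 and C11, and C4 to its hydrogen, C8, N2 and C6. The product, `C[C:6]1(C)[CH2:11][C@@:10]2(C)[N:7]=[CH:8][C@@H:4]1[N:2]=[N:9]2`, is a bicycle with C10 and C4 as bridgeheads, linked by three bridges of two atoms each: N7 and C8, N9 and N2, C11 and C6. Each pair of bridges closes a six-membered ring. Nothing leaves: every heavy atom of the two reactants stands in the product, and neither side bears a formal charge. Energies are electronic, at B3LYP-D3(BJ)/def2-SVP; the barrier is counted from the complex of the two partners; each number in a solvent rests on single points at the gas-phase geometries and is set against the gas phase; 0.5 kcal/mol or less counts as about the same. For this addition the calculation finds a barrier of 24.7 kcal/mol in the gas phase. In the conductor-like model acetonitrile lowers the barrier by 1.3 kcal/mol and toluene lowers it by 0.7 kcal/mol. In SMD acetonitrile lowers the barrier by 0.5 kcal/mol and toluene raises it by 0.6 kcal/mol: the first counts as about the same as in the gas phase. For toluene SMD leaves the barrier 1.3 kcal/mol above the conductor-like model's, the larger of the two gaps between the models. The charges are IAO charges. The labelled atoms are C10, N7, C8, C4, N2 and N9 of the ring and C6 and C11 of the alkene: at them C10-C11 and C4-C6 form, C11-C6, C10-N9, N2-C4, C10-N7 and C8-C4 drop to single bonds, and N9-N2 and N7-C8 rise to double bonds. The labelled atoms bear about as much charge, whatever its sign, at the transition state as at the reactant end of the path. Of every 100 steps computed alike whose labelled atoms bear about as much charge, signs aside, at the transition state, acetonitrile in the conductor-like model lowers the barrier in 55, leaves it about the same in 33 and raises it in 12: this step is one of the 55 with the lower barrier; in SMD acetonitrile leaves this step's barrier about the same.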